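`[CH2:8]=[S+:6][O-:4].COC(=O)[CH:2]=[CH2:5]`

You have to make C8-C5 and O4-C2 in this reaction: `[CH2:8]=[S+:6][O-:4].COC(=O)[CH:2]=[CH2:5]>>COC(=O)[C@H:2]1[O:4][S:6][CH2:8][CH2:5]1`. The step drawn here, read from left to right, is a 1,3-dipolar cycloaddition of a sulfine (a thiocarbonyl oxide) to an alkene. What is the sulfine here? It is a chain of three atoms: a methylene carbon C8 with two hydrogens, double-bonded to S6, and S6 singly bonded to O4. As drawn, S6 carries the formal plus charge and O4 the formal minus charge. And the alkene? It is methyl acrylate. C5 is its terminal methylene carbon with two hydrogens; C2 is the other alkene carbon, with one hydrogen and the methyl ester group on it, the carbonyl carbon of that group attached directly to C2. Now pair the ends. Which atom of the sulfine goes to which alkene carbon? The carbon end, C8, meets the terminal carbon C5, and the oxygen end, O4, meets the ester-bearing carbon C2. Two bonds form, C8-C5 and O4-C2. What has to give way to them? No bond is lost outright as drawn. C8-S6 drops to a single bond, and C5-C2 drops to a single bond. S6-O4 is drawn single on both sides of the arrow. At the saddle point of this step the reacting atoms form a ring of five atoms, in an endo arrangement. What is new in the product? A saturated ring of five atoms, closed by the two new bonds, with no formal charge on S6 or O4. C2 now bears O4, the ester group and one hydrogen, and it is a stereocentre as drawn. On geometries from B3LYP-D3(BJ)/def2-SVP throughout: electronic energies in the gas phase, with barriers from the separated molecules. From M06-2X/def2-TZVP to ωB97M-V/def2-TZVP this step's barrier goes from 14.2 kcal/mol to 15.2 kcal/mol: by +1.0 kcal/mol. Of its class 423 steps are computed alike: for them that move has a median of +0.3 kcal/mol, and eight of ten lie between -0.3 kcal/mol and +0.8 kcal/mol: this step lies over the upper end of that span. Between M06-2X/def2-TZVP and ωB97M-V/def2-TZVP the class's median move is small, +0.3 kcal/mol: on a next step of this class computed alike it is the allowance that counts: 0.6 kcal/mol around the barrier at M06-2X/def2-TZVP with the median added, as in eight of ten or more of these steps. For this step the sum did not come within the allowance: 14.5 kcal/mol, 0.7 kcal/mol from its barrier at ωB97M-V/def2-TZVP.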